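Here is what is drawn: `C[C:6](=[C:9](N)N)[CH2:4]C.[CH2:5]=[CH2:8]>>C/[C:6]([C:9](N)(N)[CH2:8][CH3:5])=[CH:4]/C`. I read the groups. C9 carries two amino groups and a double bond to C6. C6 carries a methyl group. Next to C6 sits C4, which carries a methyl group of its own and the hydrogen H4. The other partner is ethylene, `[CH2:5]=[CH2:8]`, with C5 and C8 as its carbons and only hydrogens on them.

Now the right side. C9 holds both amino groups, C6 and C8. C8 is joined to C5, and C5 carries the former H4. C6 keeps its methyl group. C4 keeps its methyl group too. So I can list the changes. C9-C8 forms. C5-H4 forms. C4-H4 breaks. C6-C4 rises to a double bond. C9-C6 drops to a single bond. C8-C5 drops to a single bond. That makes two bonds formed and one broken. I count the atoms involved: C9, C8, C5, H4, C4, C6. At the transition state they form a ring of six atoms.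

Before I touch any number, I set down what a forecaster made of these structures. The forecaster reasoned, mistakenly, that the two amino groups would make C9 strongly nucleophilic; in fact they make the far carbon, C6, the nucleophilic end of that double bond. From that mistaken premise it reasoned that C9-C8 should lead, clearly ahead of the C4-H4 cleavage. The forecaster argued that ethylene would be a poor acceptor, so negative charge developing at C5 could find no stabilization. It expected the hydrogen transfer to stay close behind the new carbon-carbon bond. The forecaster concluded that the path should run in one stage through a single transition state. The forecaster reasoned that unactivated ethylene and the lost conjugation of the diamino double bond would keep the barrier up, while the amino groups would lower it below that of a plain alkene. The forecaster expected a central transition state, neither reactant-like nor product-like.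

Now I walk the path, and I fix my terms for that. Unless something else is named, an energy here is an electronic energy at B3LYP-D3(BJ)/def2-SVP in the gas phase, and a barrier is counted from the complex of the two partners. The bond orders are of Wiberg's kind, in the IAO basis and the charges are IAO charges.

I pick a point on the climb. I look at three bonds there: C5-H4, C9-C8 and C4-H4. 25% into the stretch of the path in which the bonds change, the electronic energy at B3LYP-D3(BJ)/def2-SVP in the gas phase stands at 26.1 kcal/mol above the complex of the two partners; C5-H4 is 1.61 Å long (bond order 0.21), C9-C8 is 2.39 Å long (0.16), C4-H4 is 1.20 Å long (0.70).

I keep climbing. Where is the transition state? The transition state lies at 36% of the stretch of the path in which the bonds change. As to that place, the blind forecast that the transition state would be central holds: judged by how far the bond changes have come, the transition state is central.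

How high is it? I take the height from the calculation, which gives a barrier of 33.3 kcal/mol in electronic energy above the complex of the two partners at B3LYP-D3(BJ)/def2-SVP in the gas phase. Next to it stands a barrier of 40.5 kcal/mol in electronic energy above the complex of the two partners at ωB97M-V/def2-TZVP//B3LYP-D3(BJ)/def2-SVP in the gas phase. For the height itself, the blind forecast of 30.0 kcal/mol for the barrier in electronic energy above the complex of the two partners at B3LYP-D3(BJ)/def2-SVP in the gas phase came out 3.3 kcal/mol too low.

What do the bonds look like against each other at the top? I compare them in pairs. At the transition state, C5-H4 is further along than C9-C8. At the transition state, C4-H4 is further along than C9-C8. C4-H4 and C5-H4 are about equally far along at the transition state.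

Do the bonds change together or one after the other? I take each bond in turn. C4-H4 reaches half of its change at 33% of the stretch of the path in which the bonds change. C5-H4 reaches half of its change at 34% of that stretch. C9-C8 reaches half of its change at 48% of that stretch. On the sequence, the blind forecast that C9-C8 would change before C4-H4 along the path has the numbers leaning against it: they put C4-H4 ahead, though not by enough on every measure for a firm call.

And the shape of the whole event? The forecast that the path would run in one stage holds: along the path the bonds change in one stage.

Now I look past the top. I read the same three bonds again, and the energy with them. 77% into the stretch of the path in which the bonds change, the electronic energy at B3LYP-D3(BJ)/def2-SVP in the gas phase stands at 14.9 kcal/mol above the complex of the two partners; C5-H4 is 1.11 Å long (bond order 0.90), C9-C8 is 1.98 Å long (0.74), C4-H4 is 1.96 Å long (0.05). At 77% of that stretch the path is not yet at its end: the energy there lies 32.6 kcal/mol above the minimum at the product end of the path. The step has a reaction energy in electronic energy between the minima at the two ends of the path at B3LYP-D3(BJ)/def2-SVP in the gas phase that comes to -17.7 kcal/mol.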